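Let us put the step on the board: `N#Cc1cccc(-c2ccc(-[c:9]3[n:2][s:8][c:5](=O)[o:4]3)cc2)c1>>N#Cc1cccc(-c2ccc([C:9]#[N+:2][S-:8])cc2)c1.O=[C:5]=[O:4]`. As drawn, from left to right, this step is a loss of carbon dioxide from a 1,3,4-oxathiazol-2-one to a nitrile sulfide.

The forecaster pictured the five-membered ring falling apart into its two fragments in one concerted motion. Before we follow that thought, let us read the drawing with care. The ring holds C9, N2, S8, C5 and O4 in that order, and C5 carries a carbonyl oxygen outside the ring. C9 carries a benzene ring, and that ring leads on to a second benzene ring with a cyano group on it. The drawing marks two ring bonds to break, C9-O4 and S8-C5. No bond is marked to form. On the product side C9 and N2 are joined by a triple bond, N2 carries a formal plus charge and S8 a formal minus charge. C5 leaves with O4 and the carbonyl oxygen as carbon dioxide. The two benzene rings and the cyano group are drawn alike on both sides.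

How high should the climb be? The forecaster reasoned that the release of a very stable triatomic molecule would drive the step. It argued that the cost would lie in giving up the stabilisation of the ring and in making a high-energy dipole. The forecaster judged the barrier from that balance.

What of the two breaking bonds? The forecaster reasoned that S8-C5 would be long and weak from the outset. It argued that soft and polarisable sulfur should let this bond stretch far beyond its reactant length. The forecaster expected C9-O4 to be the shorter and stronger bond, and it reasoned that this bond should be only moderately stretched. The forecaster concluded that both fragments would be well formed only after the transition state. It pictured a geometry roughly midway along the path, with the sulfur-carbon stretch ahead and the carbon-oxygen stretch behind. That would make the transition state central.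

Now we turn to the calculation, and we need its terms. What follows is electronic energy at ωB97M-V/def2-TZVP on geometries from B3LYP-D3(BJ)/def2-SVP in the gas phase wherever nothing else is named, with each barrier counted from the minimum at the reactant end of the path. For the two ends of the path we have a reaction energy in electronic energy between the minima at the two ends of the path at ωB97M-V/def2-TZVP//B3LYP-D3(BJ)/def2-SVP in the gas phase that comes to 17.7 kcal/mol. The question on the board is the height of the saddle point between them. The climb comes out as a 41.9 kcal/mol barrier in electronic energy above the minimum at the reactant end of the path at ωB97M-V/def2-TZVP//B3LYP-D3(BJ)/def2-SVP in the gas phase. The blind forecast of 33.0 kcal/mol for the barrier in electronic energy above the minimum at the reactant end of the path at ωB97M-V/def2-TZVP//B3LYP-D3(BJ)/def2-SVP in the gas phase was 8.9 kcal/mol too low.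

How far have the bonds come at that saddle point? We need a measure for that. By bond order is meant the Wiberg bond order in the IAO basis, by charge the IAO charge, at B3LYP-D3(BJ)/def2-SVP. For the two bonds marked to break, the optimised structure has a C9-O4 bond order of 0.27 at the transition state and an S8-C5 bond order of 0.52. Alongside them we read a C9-N2 bond order of 2.22 and a C5-O4 bond order of 1.55. Measured along the whole change, C9-O4 has covered 74% of the way to its product bond order, and S8-C5 has covered 51% of the way to its product bond order. The forecaster's guess that the sulfur-carbon stretch would be ahead does not hold. On average the two breaking bonds stand at 62% of their change in bond order, with a synchronicity of 0.81 at the transition state.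

And the position of the saddle point on the path? The blind forecast that the transition state would be central does not hold: this is a late transition state. Along the path the bonds change in one stage. As to the sequence of the two breaking bonds, along the path C9-O4 changes before S8-C5.

What do the atoms of the ring carry along the way? On sulfur we compare S8 with a charge of 0.35 e at the reactant end of the path with S8 with a charge of 0.11 e at the transition state. On the ring oxygen we set O4 with a charge of -0.30 e at the reactant end of the path beside O4 with a charge of -0.43 e at the transition state. The carbon that leaves in carbon dioxide gives us C5 with a charge of 0.37 e at the reactant end of the path and C5 with a charge of 0.52 e at the transition state. The carbon that stays with the aryl group gives us C9 with a charge of 0.32 e at the reactant end of the path and C9 with a charge of 0.29 e at the transition state.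

The motion across the saddle point comes next. The structure has a single imaginary frequency of 411i cm-1. C9-O4 makes up 59% of the stretching of the two breaking bonds in the imaginary mode, and S8-C5 makes up 41% of the stretching of the two breaking bonds in the imaginary mode.

That leaves the distances themselves. The carbon-oxygen bond opens the comparison with a C9-O4 distance of 1.37 Å at the reactant end of the path. The optimised geometry has a C9-O4 distance of 2.05 Å at the transition state. The forecast of 1.90 Å for C9-O4 was 0.15 Å too short, which counts as a hit. The sulfur-carbon bond starts from an S8-C5 distance of 1.79 Å at the reactant end of the path. The saddle-point geometry shows an S8-C5 distance of 2.20 Å at the transition state. The forecast of 2.45 Å for S8-C5 was 0.25 Å too long.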